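I start with what is drawn: `FC(F)(F)[C:1]#[N+:8][N-:7]c1ccccc1.FC(F)(F)[C:4]#[N:3]>>FC(F)(F)[c:1]1[n:8][n:7](-c2ccccc2)[c:4](C(F)(F)F)[n:3]1`. C1 carries a trifluoromethyl group. C4 carries one too. N7 carries the phenyl group and a formal negative charge. Its neighbour N8 carries a formal positive charge. N3 is the nitrogen end of the cyano group, bonded to C4 alone. That gives me the two partners. As drawn, from left to right, this step is a 1,3-dipolar cycloaddition of a nitrile imine to a cyano group.

Now the bonds. I count two that form: C1-N3 and N7-C4. So C1 of the one molecule takes the nitrogen of the other, and N7 takes its carbon. The drawing closes a ring through C1, N8, N7, C4 and N3. In that ring C1 sits between N8 and N3, and C4 sits between N7 and N3. The phenyl group stays on N7. Each trifluoromethyl group stays on its carbon. C1-N8 and N3-C4 are triple bonds on the left and ring bonds on the right. Both formal charges are gone on the right. No atom leaves. That is the whole of what the drawing tells me.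

Now I fix my terms, and I stick to them. Here the level is B3LYP-D3(BJ)/def2-SVP in the gas phase, energies are told in electronic energy and a barrier is measured from the complex of the two partners, save where something else is named. Charges are IAO charges and bond orders are Wiberg bond orders in the IAO basis.

Where does the transition state lie? The transition state is reached at 28% of the stretch of the path in which the bonds change. How far apart are C1 and N3 there, and N7 and C4? The point at 28% of the stretch of the path in which the bonds change has an electronic energy at B3LYP-D3(BJ)/def2-SVP in the gas phase of 8.0 kcal/mol above the complex of the two partners, with 2.16 Å for C1-N3 (bond order 0.24), 2.30 Å for N7-C4 (0.19).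

How high is the barrier? The calculation gives an 8.0 kcal/mol barrier at B3LYP-D3(BJ)/def2-SVP in the gas phase, in electronic energy, above the complex of the two partners. Beside it stands a 10.3 kcal/mol barrier at ωB97M-V/def2-TZVP//B3LYP-D3(BJ)/def2-SVP in the gas phase, in electronic energy, above the complex of the two partners.

Is this transition state early or late? Early or late is judged here by the bond orders: on average the two forming bonds have come 17% of their way at the transition state (early under 40%, late over 60%), which makes it early; the place on the way, in per cent of the stretch, is a second measure. I commit to that and move on. The path runs in one stage.

I keep my eye on C1-N3 and N7-C4 and go on along the path. The point at 100% of the stretch of the path in which the bonds change has an electronic energy at B3LYP-D3(BJ)/def2-SVP in the gas phase of 59.2 kcal/mol below the complex of the two partners, with 1.38 Å for C1-N3 (bond order 1.27), 1.46 Å for N7-C4 (1.17). From the point at 100% of that stretch the energy has 21.8 kcal/mol yet to fall to the minimum at the product end of the path. The step as a whole has a reaction energy of -81.0 kcal/mol at B3LYP-D3(BJ)/def2-SVP in the gas phase, in electronic energy, between the minima at the two ends of the path.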